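Question: which bonds have to be made and which broken between the labelled atoms of `O=[C:8]=[C:9](F)F.COc1ccccc1C[C:1]#[CH:7]>>COc1ccccc1C[C:1]1=[CH:7][C:8](=O)[C:9]1(F)F`, and how does this step stand within its class?

As drawn, from left to right, this step is a [2+2] cycloaddition of a ketene with an alkyne to a cyclobutenone.

C9-C1 and C8-C7 are the bonds to be made, and both are new on the product side. No pair of atoms joined on the left stands apart on the right, so no connection is lost outright; the change in the existing bonds is one of multiplicity. C9-C8 drops to a single bond. The triple bond C7-C1 of the alkyne becomes the ring double bond of the product.

On the left stand two molecules. The first is difluoroketene, in which C8 is the central carbon, doubly bonded to its oxygen and to C9, and C9 bears two fluorine atoms. The second is a terminal alkyne: C7 bears a hydrogen, and C1 bears a methylene group that links it to a benzene ring with a methoxy group in the ortho position.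

On the right stands one molecule, a cyclobutenone with a four-membered ring of carbon atoms. Its ketone carbon is C8, which is bonded to C7, the alkene carbon with the hydrogen. Its difluorinated carbon is C9, which is bonded to C1, the alkene carbon with the methoxybenzyl substituent. The two fluorine atoms therefore stand on the ring carbon between the ketone carbon and the substituted alkene carbon.

The two levels differ in how the energy is computed, not in the structures: the geometries are those of B3LYP-D3(BJ)/def2-SVP; the comparison is of electronic energies in the gas phase; a reaction energy is the difference between the separate, relaxed molecules of the two sides.

At B3LYP/def2-SVP this step's reaction energy is -72.2 kcal/mol; at B3LYP-D3(BJ)/def2-SVP it is -78.4 kcal/mol: the reaction energy shifts by -6.2 kcal/mol.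

Within the class, over 108 counted steps, the shift has a median of -6.2 kcal/mol, eight of ten from -8.9 kcal/mol to -4.2 kcal/mol; this step, one of those counted, lies inside that span.

On a further step of the class, take 6.2 kcal/mol off its reaction energy at B3LYP/def2-SVP to estimate the one at B3LYP-D3(BJ)/def2-SVP, usually to within 2.7 kcal/mol, that span's farthest reach from its median; the margin is on the shift between the two levels alone, not on how accurate either level is.

On this step -72.2 kcal/mol less 6.2 kcal/mol gives -78.4 kcal/mol, which is the value computed at B3LYP-D3(BJ)/def2-SVP to the tenth; taken over unchanged, the value at B3LYP/def2-SVP would lie 6.2 kcal/mol from the one at B3LYP-D3(BJ)/def2-SVP.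

How often such an estimate holds was counted on some computed cases of the class; for further cases it may hold less often.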